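The forecaster in this case could see the drawn structures and the two bonds that change, and it could see no energy and no distance from the calculation. The step as drawn is `c1c(C(c2ccccc2)([N:2](CCC[CH2:6][Br:3])[C@H](CC)COC(C)=O)c2ccccc2)cccc1>>[C@H](CC)([N+:2]1([CH2:6]CCC1)C(c1ccccc1)(c1ccccc1)c1ccccc1)COC(=O)C.[Br-:3]`. What happens here is a displacement of bromide by an amine of the same chain, which closes a ring.

Three carbon substituents sit on N2. One is a carbon carrying three phenyl rings. Another is a branched carbon carrying an ethyl group and a methylene that bears the ester group. The third is a chain of four carbons whose terminal carbon C6 carries Br3. The reactant is a neutral molecule. The products are a cation that contains a five-membered ring of one nitrogen and four carbons, and a bromide anion. N2-C6 forms and C6-Br3 breaks.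

The forecaster reasoned that separating charge in the gas phase would be costly. It judged that closing the ring should be favourable and that the primary carbon C6 should be open to attack. The forecaster thought that the large groups on N2 should shield its lone pair and should raise the barrier. It expected partial relief from the stabilisation of the departing bromide by nearby groups. The forecaster concluded that these factors should balance in one figure for the barrier. It reasoned that C6-Br3 should be stretched from its normal value at the saddle point, and it expected N2-C6 to stay slightly long on account of the groups around N2.

Now the calculation. A neural network potential named OrbMol v2 provided structures and energies. The zero is the starting minimum, in gas-phase electronic energy. Comparing the two sides of the reaction, the calculation shows a 26.5 kcal/mol reaction energy from one end of the path to the other, where the products stay together as an ion pair. How high is the saddle point? The step has a barrier that comes to 40.7 kcal/mol. The blind forecast of 25.0 kcal/mol for the barrier lies 15.7 kcal/mol under the calculated value. The path began from one starting conformer.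

How far have the two bonds changed at the saddle point? Wiberg bond orders were computed with GFN2-xTB. The optimised structure has an N2-C6 bond order of 0.39 at the saddle and a C6-Br3 bond order of 0.48.

The distances come next. For the bond to bromine, the computed geometries give C6-Br3 at 1.95 Å at the reactant end of the path and a C6-Br3 distance of 2.57 Å at the saddle. The guess of 2.55 Å for C6-Br3 is 0.02 Å shorter than the calculated value. On the nitrogen side, the geometries give N2-C6 measuring 1.54 Å at the product end of the path and an N2-C6 distance of 2.00 Å at the saddle. The forecast of 2.10 Å for N2-C6 is 0.10 Å longer than the calculated value. The potential imitates ωB97M-V with def2-TZVPD. The uphill reaction energy belongs to the gas phase. A polar solvent stabilises the ammonium and bromide ions, and there such a ring closure runs downhill.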